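`CO[C:4](=[CH2:2])[O:6][CH2:9][C:8](C1OCCO1)=[CH2:5]`

Six atoms make up the ring in which the bonds change: C2, C4, O6, C9, C8 and C5. In the reactant `CO[C:4](=[CH2:2])[O:6][CH2:9][C:8](C1OCCO1)=[CH2:5]` they form an open chain, with C2 and C5 as its two methylene ends. C4 also carries a methoxy group, and C8 carries a dioxolane ring of five atoms.

What has to happen on the way to `CO[C:4]([CH2:2][CH2:5][C:8](C1OCCO1)=[CH2:9])=[O:6]`? C2-C5 forms and O6-C9 breaks. C2-C4 drops to a single bond and C4-O6 rises to a double bond, so that an ester group appears. C8-C5 drops to a single bond and C9-C8 rises to a double bond. At the saddle point the reacting atoms lie in a chair.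

How high is this saddle point, and by which measure? A convention comes before any value: barriers are counted from the reactant at its lowest located minimum; unless something else is named they are given in electronic energy, in the gas phase, at ωB97M-V/def2-TZVP//B3LYP-D3(BJ)/def2-SVP.

What does the bare electronic energy give? The optimised structures lead to a barrier in electronic energy above the reactant at its lowest located minimum at ωB97M-V/def2-TZVP//B3LYP-D3(BJ)/def2-SVP in the gas phase that comes to 23.9 kcal/mol.

What does the zero-point energy do to it? Here going from electronic energy to electronic energy with zero-point energy at B3LYP-D3(BJ)/def2-SVP in the gas phase lowers the barrier, counted from the reactant at its lowest located minimum, by 1.1 kcal/mol.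

And the step to enthalpy? In the calculation, going from electronic energy to enthalpy at B3LYP-D3(BJ)/def2-SVP in the gas phase lowers the barrier, counted from the reactant at its lowest located minimum, by 1.5 kcal/mol.

The free energy of activation is the difference in free energy between the saddle point and the reactant.

How high is it for this rearrangement? The result is a barrier in free energy (harmonic, 1 atm) above the reactant at its lowest located minimum at ωB97M-V/def2-TZVP//B3LYP-D3(BJ)/def2-SVP in the gas phase that comes to 24.8 kcal/mol.

Does the treatment of the low modes matter? With it, the same saddle point has a barrier in free energy (low modes after Grimme, 1 atm) above the reactant at its lowest located minimum at ωB97M-V/def2-TZVP//B3LYP-D3(BJ)/def2-SVP in the gas phase that comes to 23.7 kcal/mol.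

Does the standard state matter? The computed answer is a barrier in free energy (harmonic, 1 M) above the reactant at its lowest located minimum at ωB97M-V/def2-TZVP//B3LYP-D3(BJ)/def2-SVP in the gas phase that comes to 24.8 kcal/mol.

What do other levels make of the same geometries? Side by side, the barrier in electronic energy above the reactant at its lowest located minimum in the gas phase, always with the saddle point and the minima on both sides as optimised at B3LYP-D3(BJ)/def2-SVP, comes to 18.1 kcal/mol at B3LYP-D3(BJ)/def2-SVP, 20.8 kcal/mol at PBE0-D3(BJ)/def2-SVP, 22.8 kcal/mol at ωB97X-D/6-311+G(d,p), 24.3 kcal/mol at ωB97X-D/def2-TZVP and 23.9 kcal/mol at ωB97M-V/def2-TZVP.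

How do these stand against the geometry's own level? For the first alternative, in electronic energy in the gas phase, the change from B3LYP-D3(BJ)/def2-SVP to PBE0-D3(BJ)/def2-SVP//B3LYP-D3(BJ)/def2-SVP raises the barrier, counted from the reactant at its lowest located minimum, by 2.7 kcal/mol. Next, in electronic energy in the gas phase, the change from B3LYP-D3(BJ)/def2-SVP to ωB97X-D/6-311+G(d,p)//B3LYP-D3(BJ)/def2-SVP raises the barrier, counted from the reactant at its lowest located minimum, by 4.7 kcal/mol. Finally, in electronic energy in the gas phase, the change from B3LYP-D3(BJ)/def2-SVP to ωB97X-D/def2-TZVP//B3LYP-D3(BJ)/def2-SVP raises the barrier, counted from the reactant at its lowest located minimum, by 6.1 kcal/mol.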